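Here is the drawing on the board: `Br[C:5]#[N+:2][O-:6].CC(=O)O[C:8]1=[CH:7]CCCC1>>CC(=O)O[C@@:8]12CCCC[C@@H:7]1[O:6][N:2]=[C:5]2Br`. As drawn, from left to right, this step is a 1,3-dipolar cycloaddition of a nitrile oxide to an alkene. Here partner A is `[O-:6][N+:2]#[C:5]Br`, which bears N2, C5 and O6, and partner B is `CC(=O)O[C:8]1=[CH:7]CCCC1`, which bears C7 and C8.

The forecaster thought about C8 before anything else, and it reasoned that this carbon would end up carrying the ester group, part of the ring and the new bond to C5. The forecaster expected that contact to be the more encumbered one, and it expected the carbon-carbon contact to trail the carbon-oxygen contact. It reasoned that the transition state should show C5-C8 as the longer of the two forming distances and O6-C7 as the shorter. The forecaster reasoned that the bromine on C5 would make partner A somewhat more reactive toward this alkene. The forecaster judged that a ring alkene with an acetoxy group would be a moderately good partner but an encumbered one. The forecaster concluded with a definite figure for the barrier above the separated molecules. The forecaster reasoned that a strongly exothermic step should reach its transition state early, with both new bonds still long.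

Before any numbers, let us read the drawing slowly. C5 carries the bromine and is joined to N2, and N2 is joined to O6. In partner B the double bond C8-C7 lies in a six-membered ring, C8 carries the ester oxygen, and C7 carries one hydrogen. Two bonds form, C5-C8 and O6-C7, while C5-N2 drops from a triple to a double bond and C8-C7 drops to a single bond. The atoms O6, N2, C5, C8 and C7 then make a new five-membered ring, and the two rings of the product share C8 and C7.

Now to the calculation, where the path has a single stage. Let us take the geometry before any energy, one new bond at a time. At the saddle point we find C5-C8 measuring 2.25 Å at the transition state; the forecast of 2.30 Å for C5-C8 turned out 0.05 Å too long, which counts as a hit. The other new contact has O6-C7 measuring 2.36 Å, and the forecast of 2.12 Å for O6-C7 turned out 0.24 Å too short. The guess that C5-C8 would trail O6-C7 and be the longer contact did not hold. For scale, the product has C5-C8 measuring 1.51 Å at the product end of the path and O6-C7 measuring 1.46 Å.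

How far have the bonds come at that saddle point? For this question, charges are IAO charges and bond orders are Wiberg bond orders in the IAO basis, at B3LYP-D3(BJ)/def2-SVP. The two new contacts show C5-C8 with a bond order of 0.27 at the transition state and O6-C7 with a bond order of 0.20. The framework of the two molecules carries C5-N2 with a bond order of 2.06, C8-C7 with a bond order of 1.58 and O6-N2 with a bond order of 1.40. Measured between the two ends of the path, C5-C8 stands at 28% of its change in bond order, and O6-C7 stands at 23% of its change in bond order. On average the two forming bonds stand at 25% of their change in bond order. The blind forecast that the transition state would be early holds: this is an early transition state. Between the two molecules, partner A has taken up 0.09 e of charge at the transition state, and partner B has given up 0.09 e of charge at the transition state.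

Now we turn to energies, and we fix the convention on the board: unless something else is named, an energy here is an electronic energy at ωB97M-V/def2-TZVP on geometries from B3LYP-D3(BJ)/def2-SVP in the gas phase and a barrier is counted from the separated molecules. Over the whole step the calculation has a -57.2 kcal/mol reaction energy between the separate, relaxed molecules of the two sides, in electronic energy at ωB97M-V/def2-TZVP//B3LYP-D3(BJ)/def2-SVP in the gas phase. What does reaching the saddle point cost each partner? The electronic distortion energy of partner B at B3LYP-D3(BJ)/def2-SVP in the gas phase, 7.0 kcal/mol, is smaller than that of partner A, 17.9 kcal/mol. The 17.9 kcal/mol of electronic energy to distort partner A, the 7.0 kcal/mol of electronic energy to distort partner B and the electronic interaction energy of -15.7 kcal/mol between them add up to the barrier of 9.2 kcal/mol in electronic energy above the separated molecules at B3LYP-D3(BJ)/def2-SVP in the gas phase. How high is the barrier at each of the levels we have? In the calculation, with the saddle point and the minima on both sides kept as optimised at B3LYP-D3(BJ)/def2-SVP, the barrier in electronic energy above the separated molecules in the gas phase comes to 9.2 kcal/mol at B3LYP-D3(BJ)/def2-SVP, 6.2 kcal/mol at B3LYP-D3(BJ)/6-31G(d), 17.8 kcal/mol at M06-2X/def2-TZVP, 10.4 kcal/mol at PBE0-D3(BJ)/def2-SVP and 13.8 kcal/mol at ωB97M-V/def2-TZVP. The blind forecast of 13.0 kcal/mol for the barrier in electronic energy above the separated molecules at ωB97M-V/def2-TZVP//B3LYP-D3(BJ)/def2-SVP in the gas phase turned out 0.8 kcal/mol too low, which counts as a hit.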